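`C[N+:7]([B-:8](F)(F)[CH2:1][C:2](c1cccc(Cl)c1)=[CH2:4])=[CH2:5]`

The ring in which the bonds change holds six reacting atoms, C1, C2, C4, C5, N7 and B8, in the reaction `C[N+:7]([B-:8](F)(F)[CH2:1][C:2](c1cccc(Cl)c1)=[CH2:4])=[CH2:5]>>C[N:7]([B:8](F)F)[CH2:5][CH2:4][C:2](c1cccc(Cl)c1)=[CH2:1]`. As drawn, from left to right, this step is a transfer of the allyl group from boron to the imine carbon within the adduct of an allylborane with an imine, over a ring of six, giving an aminoborane. On the left stands one molecule, the adduct, neutral overall and carrying two formal charges: N7 bears the plus charge and B8 the minus charge. In this molecule the six atoms make an open chain that runs from C5 through N7, B8, C1 and C2 to C4, with a double bond at each end of the chain, N7-C5 at one end and C2-C4 at the other. On the right stands again one molecule, the aminoborane, in which no atom bears a formal charge. The new bond on the product side is C4-C5, which joins the methylene end of the alkene to the imine carbon. The bond that is gone is C1-B8, which ties the allyl group to boron in the adduct. N7-C5 drops to a single bond, C2-C4 drops to a single bond, and C1-C2 rises to a double bond. The allyl group is bound through C1 on the left and through C4 on the right, and C1 is the methylene end of the alkene in the aminoborane. B8 has four single bonds on the left and three on the right. Two fluorine atoms sit on B8, a methyl group sits on N7, and a chlorophenyl group, with its chlorine meta to the point of attachment, sits on C2. Geometries, harmonic frequencies and energies are all computed at B3LYP-D3(BJ)/def2-SVP in the gas phase; both reaction energies are taken between the reactant and the product, each at its lowest located minimum, the reactant side's energy being taken off the product side's; throughout this class one molecule becomes another; free energies are for ideal gases at 298.15 K, each species at 1 atm; the entropy term of a correction is minus that temperature times the change of entropy, so a loss of entropy gives it a plus sign. For this step the calculation gives a reaction energy of -24.3 kcal/mol in electronic energy and of -21.9 kcal/mol in free energy: its correction is +2.4 kcal/mol. The entropy term alone comes to +0.7 kcal/mol: as many molecules leave as entered, and what changes is mostly vibration; zero-point energy and thermal enthalpy make up the other +1.7 kcal/mol of the correction. Taking every class together, over 17,607 computed steps in which one molecule becomes another, none larger than 26 non-hydrogen atoms, the middle one of the corrections is +0.1 kcal/mol; four in five stay between -1.6 kcal/mol and +3.1 kcal/mol; so the rule by the count of molecules reads, for a step of no known class: its electronic reaction energy unchanged, with 3.0 kcal/mol as the margin. Taken by itself, this class has 192 counted steps with a median correction of +1.5 kcal/mol, and +0.5 kcal/mol to +2.6 kcal/mol holds four in five; the step told here stands inside that range. The reaction energy in free energy of a further step of this class is estimated as its electronic reaction energy plus 1.5 kcal/mol, the margin being 1.1 kcal/mol, that range's farthest reach from its median, which covers at least four in five of the counted steps; both margins are on the correction between the two kinds of energy, neither on the level's own error; this class's margin exceeds half of its median correction (1.1 kcal/mol against 1.5 kcal/mol): four in five counted steps are corrected the same way, by anything from +0.5 kcal/mol to +2.6 kcal/mol, so the class's rule gives the sign rather than the amount. Worked on this step, the rule by the count of molecules keeps -24.3 kcal/mol; the calculation has -21.9 kcal/mol; the two lie 2.4 kcal/mol apart, inside the count's margin of 3.0 kcal/mol. Worked with the class's median, -24.3 kcal/mol plus 1.5 kcal/mol comes to -22.8 kcal/mol, which lies 0.9 kcal/mol from the computed -21.9 kcal/mol, inside the class's margin of 1.1 kcal/mol; the nearer estimate is the class's.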